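Bonds to make and bonds to break, by atom label, start from this drawing: `C=C/[CH:8]=[N+:1](\C)[CH2-:2].CS[C:6]#[CH:3]>>C=C[C@@H:8]1[N:1](C)[CH2:2][CH:3]=[C:6]1SC`. The step drawn here, read from left to right, is a 1,3-dipolar cycloaddition of an azomethine ylide to an alkyne. On the left stand two molecules. The azomethine ylide `C=C/[CH:8]=[N+:1](/[CH2-:2])C` is an open chain with a formal plus charge on N1 and a formal minus charge on C2, its methylene end. C8, at the other end of the ylide core, carries one hydrogen and a vinyl group. The alkyne `[CH:3]#[C:6]SC` is a terminal one: C3 carries a hydrogen, and C6 carries a methylthio group. On the right stands one molecule, `C=C[C@H:8]1[C:6](SC)=[CH:3][CH2:2][N:1]1C`, a five-membered ring of N1, C2, C3, C6 and C8. Two bonds are new on the product side. C8-C6 joins the vinyl-bearing carbon of the ylide to the sulfur-bearing carbon of the alkyne. C2-C3 joins the methylene end to the alkyne carbon that has the hydrogen. No bond breaks outright. C8-N1 drops to a single bond. C6-C3, triple in the alkyne, is drawn as a double bond in the ring. The formal charges on N1 and C2 are gone in the product. C8 is a stereocentre there, drawn as one configuration. The geometries, the harmonic frequencies and the energies all come from one level, B3LYP-D3(BJ)/def2-SVP in the gas phase; a reaction energy here is the product side's energy less the reactant side's, taken between the separate, relaxed molecules of the two sides; throughout this class two molecules become one; each species counts as an ideal gas at 1 atm, 298.15 K. This step has an electronic reaction energy of -80.7 kcal/mol; in free energy it stands at -62.4 kcal/mol: a correction of +18.3 kcal/mol. The entropy term alone comes to +14.7 kcal/mol: the product is one molecule where two moved and turned freely, and that motion is now vibration; the rest of the correction, +3.6 kcal/mol, is zero-point energy and thermal enthalpy. Taking every class together, over 22,021 computed steps in which two molecules become one, none larger than 28 non-hydrogen atoms, the middle one of the corrections is +18.1 kcal/mol; four in five stay between +16.1 kcal/mol and +19.7 kcal/mol; for a step whose class is not counted, that gives: electronic reaction energy plus 18.1 kcal/mol, margin 2.0 kcal/mol. The margin is too narrow for some kinds of joining, though, whose correction is only about 15 kcal/mol. Within the class, over 482 counted steps, the correction has its median at +17.9 kcal/mol; +16.3 kcal/mol to +19.5 kcal/mol holds four of five; this step's own correction lies inside that range. For a further step of the class: add 17.9 kcal/mol to its electronic reaction energy to obtain the one in free energy; margin 1.6 kcal/mol, that range's farthest reach from its median; the margins told here describe the correction's spread, not the reaction energy's accuracy. On this step, by the count of molecules alone, -80.7 kcal/mol plus 18.1 kcal/mol gives -62.6 kcal/mol, 0.2 kcal/mol from the computed -62.4 kcal/mol: inside the count's margin of 2.0 kcal/mol. With the class known, -80.7 kcal/mol plus 17.9 kcal/mol comes to -62.8 kcal/mol, which leaves 0.4 kcal/mol to the computed -62.4 kcal/mol, inside the class's margin of 1.6 kcal/mol; on this step the rule by the count of molecules is the closer of the two.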